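Let us put the step on the board: `C=C[N:3]=[N+:5]=[N-:8].CN(C)/[CH:6]=[CH:4]/C#N>>C=C[N:3]1[N:5]=[N:8][C@@H:6](N(C)C)[C@@H:4]1C#N`. On seeing the alkene the forecaster reasoned, mistakenly, that C6 should be electron-rich with its dimethylamino group and that C4 should be electron-poor with its cyano group, when in fact these groups make C4 the electron-rich carbon and C6 the electron-poor one. Before we follow that thought, we name what stands here.

As drawn, from left to right, this step is a 1,3-dipolar cycloaddition of an azide to an alkene.

Partner A is `C=C[N:3]=[N+:5]=[N-:8]`, which bears N3, N5 and N8, and partner B is `CN(C)/[CH:6]=[CH:4]/C#N`, which bears C4 and C6. In the drawing, N3 carries the vinyl group and N8 is the terminal nitrogen. Two bonds form, N3-C4 and N8-C6, and they close a ring of five atoms with N5 in it. We also read off that C4-C6 drops to a single bond and that N3-N5 drops to a single bond.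

Back to the forecaster's line of thought. The forecaster judged that N8 would be the electrophilic end of the dipole and that N3 would be the more nucleophilic end. On its mistaken view of the alkene, the forecaster expected such a polarised pairing to give a markedly uneven saddle point, with N8-C6 considerably more developed than N3-C4. N8-C6 should then be the short distance, and N3-C4 should be clearly longer. The forecaster pictured one bond well advanced and the other barely begun, and it concluded that the transition state would be central overall.

For the height of the climb, the forecaster reasoned that the dimethylamino group would raise the highest occupied orbital of partner B and that the cyano group would lower its lowest unoccupied orbital. The frontier gap should then be small where partner B donates into partner A, and that should bring the barrier below that of an unactivated alkene. Bending the linear azide should still carry an intrinsic cost, and the vinyl group on N3 should activate only weakly. The forecaster concluded that the barrier above the preformed complex would be lower than for a simple alkene and would still be a cost to pay.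

Now we turn to the calculation. The saddle point carries a single imaginary frequency of 417i cm-1, and the path runs in one stage. The reacting atoms stand in a ring of five atoms at that point.

We start with the bonds that form. The optimised structure has N3-C4 at 2.03 Å at the transition state. The forecast of 2.45 Å for N3-C4 proved 0.42 Å too long. Now the other new bond: the same structure has N8-C6 at 2.09 Å. The forecast of 2.05 Å for N8-C6 proved 0.04 Å too short, which counts as a hit. For comparison we write the closed ring beside it, where the path ends with N3-C4 at 1.46 Å at the product end of the path and N8-C6 at 1.50 Å.

What of the motion across the saddle? N3-C4 makes up 50% of the stretching of the two forming bonds in the imaginary mode, and N8-C6 makes up 50% of the stretching of the two forming bonds in the imaginary mode.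

To see how far the bonds have come we need bond orders, and here the charges are IAO charges and the bond orders are of Wiberg's kind, in the IAO basis, at B3LYP-D3(BJ)/def2-SVP. The bond order of N3-C4 at the transition state, 0.40, and that of N8-C6, 0.39, are about the same. The bonds of the old skeleton stand beside them: the structure shows an N3-N5 bond order of 1.33 at the transition state, a C4-C6 bond order of 1.29 and an N5-N8 bond order of 2.04. Now the two new bonds: N3-C4 has covered 41% of the way to its product bond order, and N8-C6 has covered 42% of the way to its product bond order. The two forming bonds have made 42% of their change in bond order on average, with a synchronicity of 1.00 at the transition state. On the look of the saddle point: the blind forecast that the transition state would be central holds: the saddle point is central.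

Next we look at the charges on the atoms of one new bond. The computed path has N3 with a charge of -0.26 e at the reactant end of the path and N3 with a charge of -0.15 e at the transition state. For its carbon we write C4 with a charge of -0.31 e at the reactant end of the path and C4 with a charge of -0.17 e at the transition state.

Now the cost. Unless something else is named, an energy here is an electronic energy at ωB97M-V/def2-TZVP on geometries from B3LYP-D3(BJ)/def2-SVP in the gas phase and a barrier is counted from the complex of the two partners. The bill opens with 29.5 kcal/mol of electronic energy to distort partner A into its transition-state shape at B3LYP-D3(BJ)/def2-SVP in the gas phase. Next on the board comes 13.2 kcal/mol of electronic energy to distort partner B into its transition-state shape at B3LYP-D3(BJ)/def2-SVP in the gas phase. Against that bill stands an electronic interaction energy of -20.4 kcal/mol between the two distorted partners at the transition state at B3LYP-D3(BJ)/def2-SVP in the gas phase. The step as a whole comes with a reaction energy that comes to -11.6 kcal/mol in electronic energy between the minima at the two ends of the path at ωB97M-V/def2-TZVP//B3LYP-D3(BJ)/def2-SVP in the gas phase.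

Then the climb itself. Our first figure is a 22.2 kcal/mol barrier in electronic energy above the separated molecules at B3LYP-D3(BJ)/def2-SVP in the gas phase. Our second figure is a 32.8 kcal/mol barrier in electronic energy above the complex of the two partners at ωB97M-V/def2-TZVP//B3LYP-D3(BJ)/def2-SVP in the gas phase. The blind forecast of 14.5 kcal/mol for the barrier in electronic energy above the complex of the two partners at ωB97M-V/def2-TZVP//B3LYP-D3(BJ)/def2-SVP in the gas phase proved 18.3 kcal/mol too low.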